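In `CC(=O)O[C:7]1=[CH:5][C@H:9]([SiH3:1])[CH:2]=[CH:8]1>>CC(=O)O[C:7]1=[CH:8][C@@H:2]([SiH3:1])[CH:9]=[CH:5]1`, the reactant is a cyclopentadiene ring with two groups on it: a silyl group, Si1, on C9, and an acetoxy group on C7. C9 also bears one hydrogen and is the one saturated carbon of the five-membered ring; its ring neighbours are C5 and C2. C5, C2 and C8 each bear one hydrogen, and C7 carries the ester oxygen in place of a hydrogen.

The step drawn here, read from left to right, is a [1,5]-sigmatropic shift of a silyl group around a cyclopentadiene ring.

Which bonds to silicon change? Si1-C9 breaks and Si1-C2 forms. C2 is a ring neighbour of C9, and the ring bond between these two atoms stays single on both sides of the arrow. Si1 keeps its three hydrogens.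

What happens to the double bonds of the ring? In the reactant they lie between C7 and C5 and between C2 and C8. C7-C5 drops to a single bond and C2-C8 drops to a single bond. C9-C5 rises to a double bond and C8-C7 rises to a double bond.

Where does the acetoxy group stand in all this? C7 is bonded to C5 and to C8, so it stands one ring atom away from both C9 and C2. The bonds of the ester group itself stay as drawn.

What does the product carry? In `CC(=O)O[C:7]1=[CH:8][C@@H:2]([SiH3:1])[CH:9]=[CH:5]1`, C2 bears Si1 and one hydrogen and is the saturated ring carbon, C9 bears one hydrogen alone, and C7 still bears the acetoxy group. The product has the ring pattern of `CC(=O)OC1=C[C@H]([SiH3])C=C1` with the opposite configuration at the saturated carbon: the two are mirror images.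

Gas phase, electronic energies, barriers from the reactant at its lowest located minimum; the geometries come from B3LYP-D3(BJ)/def2-SVP.

Between M06-2X/def2-TZVP and ωB97M-V/def2-TZVP this step's barrier moves by +0.8 kcal/mol: from 13.3 kcal/mol to 14.1 kcal/mol.

The 212 steps of its class computed alike show +1.0 kcal/mol in the median for that change, eight of ten between +0.7 kcal/mol and +1.1 kcal/mol: this step lies inside that span.

Add the class's median to a barrier at M06-2X/def2-TZVP: in eight of ten or more of these steps the sum lay within 0.3 kcal/mol of the barrier at ωB97M-V/def2-TZVP; on a next step of the class allow for as much.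

Held against this step: the sum, 14.3 kcal/mol, lies 0.2 kcal/mol from the barrier at ωB97M-V/def2-TZVP, 14.1 kcal/mol: inside the allowance.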